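What could the forecaster see? It saw the structures, the bonds that change, the level and the medium. It saw no number of the calculation. I begin where it began, with the drawing.

`c1(ccccc1)O[C@:10]([O-:5])([NH2+:7][C@@H](C)c1c(-c2ccc(cc2)F)cc(C(=O)Nc2ccncc2)cc1)C.[O:2]=[c:8]1[nH:3]cccc1>>C[C@@:10](Oc1ccccc1)([OH:5])[NH:7][C@H](c1ccc(cc1-c1ccc(cc1)F)C(Nc1ccncc1)=O)C.c1ccc[n:3][c:8]1[OH:2]`

The drawing shows a proton relay through 2-pyridone which converts a zwitterionic tetrahedral adduct into the neutral one.

I read the left side first. C10 carries O5, N7, a methyl group and a phenoxy group. O5 bears a formal negative charge. N7 bears a formal positive charge, and it holds H7. The other partner is the pyridone, a six-membered ring. Its N3 holds H3, and its C8 carries O2 as a carbonyl oxygen.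

Now the right side. O5 holds the former H3 and O2 holds the former H7. N7 and the new hydroxyl group on C10 are neutral, so both formal charges are gone. That fixes the bonds. O5-H3 and H7-O2 form. N7-H7 and N3-H3 break. Two bonds form and two break, and I commit to that.

Now the forecaster's reasoning, before any number. The forecaster reasoned that the charge-separated reactant would be poorly stabilised. The alkoxide oxygen should be strongly basic, and the ammonium proton should be strongly acidic. Cancelling both charges should release a lot of energy. The forecaster argued that the cyclic arrangement of the partners would be well organised. Little heavy-atom motion should be needed. Loss of zero-point energy in the stretching modes should shrink the barrier further in free energy. The forecaster concluded that the process would be nearly barrierless.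

Then the two lengths. The forecaster reasoned that the strongest driving force would lie at the naked alkoxide. H3 should therefore sit mostly on O5 in the transition state. The N7-H7 bond should be stretched only moderately, since the pyridone oxygen would become basic as the proton left its ring nitrogen.

That is the forecast, and I turn to the calculation.

Both geometries and energies are those of OrbMol v2, which is a neural network potential. For all that follows, values are gas-phase free energy (Grimme's treatment of low modes, at 298 K and 1 atm), counted from the reactant-side minimum; at the reactant end the molecules form a single complex.

First the height. The calculation gives the step a barrier that comes to 2.0 kcal/mol. The blind forecast of 2.0 kcal/mol for the barrier is exactly the calculated value. The start is one located arrangement of the partners, in one conformer, which need not be the lowest.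

Next comes a reaction energy that comes to -5.0 kcal/mol between the minima at either end, the products staying together as one complex.

I go to the atoms now, one proton at a time. I take the former H3 on O5. The product holds it at an O5-H3 distance of 0.99 Å at the path's end. Against that stands an O5-H3 distance of 1.18 Å in the transition state. The forecast of 1.14 Å for O5-H3 is 0.04 Å shorter than the calculated value.

Now the other oxygen, O2. The product has H7-O2 at 0.99 Å at the product end. Beside it I put an H7-O2 distance of 1.44 Å at the saddle point. H7-O2 at the saddle, 1.44 Å, is longer than O5-H3, 1.18 Å.

Next I take H3 on the ring nitrogen. The reactant has N3-H3 at 1.05 Å in the path's first minimum. Next to it I put an N3-H3 distance of 1.31 Å in the transition structure.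

I want a second measure before the final bond. For this text, the bond orders are Wiberg's, computed with GFN2-xTB. The two bonds to H3 show a bond order of 0.47 for O5-H3 in the transition structure and a bond order of 0.40 for N3-H3. The two bonds to H7 show a bond order of 0.22 for H7-O2 and a bond order of 0.66 for N7-H7. Among the heavy atoms I find a bond order of 1.17 for C10-O5, a bond order of 0.81 for N7-C10 and a bond order of 1.39 for O2-C8.

One bond remains, N7-H7. The reactant has an N7-H7 separation of 1.04 Å at the start of the path. Set beside it is an N7-H7 distance of 1.12 Å in the transition structure. The forecast of 1.17 Å for N7-H7 is 0.05 Å longer than the calculated value. The potential was built to copy ωB97M-V with def2-TZVPD. The energy of the saddle point was lowered by three tenths of a kcal/mol, to match DFT on related steps.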